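In `CO[C:1]1=[CH:9][C:2](=O)[C@H:8]1c1ccoc1>>CO/[C:1]([CH:9]=[C:2]=O)=[CH:8]/c1ccoc1` one bond has to break, C2-C8, and no new bond forms between atoms that were apart. The reactant has a four-membered ring of C1, C9, C2 and C8. C1 and C9 share the ring's double bond, and C1 carries the methoxy group. C2 carries the carbonyl oxygen, and C8 carries a hydrogen and the furan ring. With C2-C8 gone the ring is open. C1-C8 rises to a double bond, C9-C1 drops to a single bond and C2-C9 rises to a double bond, which leaves C2 doubly bonded to both C9 and its oxygen.

As drawn, from left to right, this step is an electrocyclic ring opening of a cyclobutenone to a vinylketene.

Where does the path come from? The saddle point and the minima on both sides were optimised at B3LYP-D3(BJ)/def2-SVP. Every other level here is a single point on those structures.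

How high is the barrier of this step, and how large is the difference from one level to the next? What lies between the two ends of the path? Each question needs an energy, and each energy needs its convention. The setting, unless another is named: electronic energy, B3LYP-D3(BJ)/def2-SVP, the gas phase, with a barrier measured from the minimum at the reactant end of the path.

What does a change of level do to the barrier? The names give the order: the level that shares the name of its functional and changes the basis set, then a second functional on that same basis set, then a third functional on the basis set of the geometry. For the first of the three, going from B3LYP-D3(BJ)/def2-SVP to B3LYP/6-31G(d)//B3LYP-D3(BJ)/def2-SVP, in electronic energy in the gas phase, raises the barrier, counted from the minimum at the reactant end of the path, by 1.1 kcal/mol (this shift includes the effect of dropping the dispersion correction). For the second, going from B3LYP-D3(BJ)/def2-SVP to M06-2X/6-31G(d)//B3LYP-D3(BJ)/def2-SVP, in electronic energy in the gas phase, raises the barrier, counted from the minimum at the reactant end of the path, by 4.4 kcal/mol. And for the third, going from B3LYP-D3(BJ)/def2-SVP to PBE0-D3(BJ)/def2-SVP//B3LYP-D3(BJ)/def2-SVP, in electronic energy in the gas phase, raises the barrier, counted from the minimum at the reactant end of the path, by 3.3 kcal/mol.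

What are the barriers themselves, with the level of the geometry at the head and the other three in the same sequence? With the saddle point and the minima on both sides kept as optimised at B3LYP-D3(BJ)/def2-SVP, the barrier in electronic energy above the minimum at the reactant end of the path in the gas phase comes to 23.6 kcal/mol at B3LYP-D3(BJ)/def2-SVP, 24.7 kcal/mol at B3LYP/6-31G(d), 28.0 kcal/mol at M06-2X/6-31G(d) and 26.9 kcal/mol at PBE0-D3(BJ)/def2-SVP.

The two ends of the path remain: the closed four-membered ring on one side, the open chain with its ketene end on the other. What separates them? The calculation finds a reaction energy that comes to 3.3 kcal/mol in electronic energy between the minima at the two ends of the path at B3LYP-D3(BJ)/def2-SVP in the gas phase. Next in the sequence stands a reaction energy that comes to 4.9 kcal/mol in electronic energy between the minima at the two ends of the path at B3LYP/6-31G(d)//B3LYP-D3(BJ)/def2-SVP in the gas phase. Then comes a reaction energy that comes to 5.8 kcal/mol in electronic energy between the minima at the two ends of the path at M06-2X/6-31G(d)//B3LYP-D3(BJ)/def2-SVP in the gas phase, and the sequence closes with a reaction energy that comes to 8.5 kcal/mol in electronic energy between the minima at the two ends of the path at PBE0-D3(BJ)/def2-SVP//B3LYP-D3(BJ)/def2-SVP in the gas phase.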